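The groups at the reacting atoms stand in the drawing of the step: `C[C@H]1[C@H](CO)[C@H:6]2[CH:9]=[CH:4][C@@H:7]1[C:8](=O)[O:2]2>>O=[C:8]=[O:2].C[C@H]1[C@H](CO)[CH:6]=[CH:9][CH:4]=[CH:7]1`.

As drawn, from left to right, this step is a retro-Diels-Alder loss of carbon dioxide from the bicyclic adduct of a 2-pyrone and an alkene.

What sits at C6 and C7? C6 carries O2, one hydrogen, the alkene carbon C9 and a ring carbon that bears a hydroxymethyl group. C7 carries the carbonyl carbon C8, one hydrogen, the alkene carbon C4 and a ring carbon that bears a methyl group. Those two substituted ring carbons are bonded to each other.

What links C6 and C7? Three bridges of two atoms each: the substituted pair, C9 and C4 with their double bond, and the ester link of C8 and O2.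

What stands on the product side? One molecule is carbon dioxide, `O=[C:8]=[O:2]`, built from C8, O2 and the carbonyl oxygen. The other is the diene `C[C@@H]1[CH:7]=[CH:4][CH:9]=[CH:6][C@H]1CO`, with a ring of six carbons. Its diene chain runs C6, C9, C4, C7, with the hydroxymethyl-bearing carbon next to C6 and the methyl-bearing carbon next to C7.

Which bonds change? C7-C8 breaks, and C6-O2 breaks. No pair of atoms becomes newly bonded. C7-C4 rises to a double bond, and C9-C6 rises to a double bond. C4-C9 drops to a single bond. O2-C8 rises to a double bond.

A reaction energy is the difference between the separate, relaxed molecules of the two sides; the comparison is of electronic energies in the gas phase; only the level of the energy changes: the geometries are those of B3LYP-D3(BJ)/def2-SVP.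

From B3LYP-D3(BJ)/def2-SVP to B3LYP-D3(BJ)/def2-TZVP this step's reaction energy goes from -0.8 kcal/mol to -8.3 kcal/mol: the reaction energy shifts by -7.5 kcal/mol.

Among the 384 steps counted for this class, shifts run from -7.5 kcal/mol to -6.2 kcal/mol in eight cases of ten, with a median of -6.7 kcal/mol; among those counted, this step lies at the lower end of that span.

For a further step in this class, the class's rule gives its reaction energy at B3LYP-D3(BJ)/def2-TZVP as the one at B3LYP-D3(BJ)/def2-SVP less 6.7 kcal/mol, give or take 0.8 kcal/mol, that span's farthest reach from its median; it is the shift's spread that the margin measures: how near either level comes to the true value is another matter.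

Applied to this step, the rule turns -0.8 kcal/mol into -7.5 kcal/mol (less 6.7 kcal/mol); at B3LYP-D3(BJ)/def2-TZVP the calculation gives -8.3 kcal/mol, 0.8 kcal/mol away, inside the margin.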